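`C=C[N:2]=[N+:8]=[N-:4].O=[N+]([O-])c1cccc([C:5]#[CH:1])c1`

Let us start with what hangs on the reacting atoms. On the azide, N2 carries a vinyl group and N4 is the bare terminal nitrogen. On the alkyne, C5 carries an aryl ring with a nitro group meta to the alkyne, and C1 carries a hydrogen. We write the step on the board: `C=C[N:2]=[N+:8]=[N-:4].O=[N+]([O-])c1cccc([C:5]#[CH:1])c1>>C=C[n:2]1[n:8][n:4][cH:1][c:5]1-c1cccc([N+](=O)[O-])c1`.

As drawn, from left to right, this step is a 1,3-dipolar cycloaddition of an azide to an alkyne.

We read two new bonds off the drawing: N2-C5 forms and N4-C1 forms. The product has a five-membered ring of three nitrogens and two carbons, with the vinyl group and the aryl ring on neighbouring ring atoms.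

What height should we give the barrier from these structures alone? The forecaster expected the vinyl group to lower the azide's reactivity slightly. It reasoned that the nitro group would make the alkyne a better electrophile toward N4. The aryl ring on C5 should stabilise some developing charge. The forecaster judged that repulsion between the vinyl group and the aryl ring would raise this barrier a little.

For the overall energy, the forecaster reasoned that the triple bond and the azide's cumulated bonds would give way to a stabilised ring with two new sigma bonds. It expected conjugation with the aryl ring to add to that stabilisation.

We need a convention for the energies: the level is ωB97M-V/def2-TZVP//B3LYP-D3(BJ)/def2-SVP in the gas phase, the energies are given in electronic energy and a barrier is counted from the separated molecules, unless something else is named. The calculation assigns the step a barrier of 19.8 kcal/mol above the separated molecules, in electronic energy at ωB97M-V/def2-TZVP//B3LYP-D3(BJ)/def2-SVP in the gas phase. Concerning the height of the saddle point, the blind forecast of 22.5 kcal/mol for the barrier in electronic energy above the separated molecules at ωB97M-V/def2-TZVP//B3LYP-D3(BJ)/def2-SVP in the gas phase proved 2.7 kcal/mol too high.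

Now we change the kind of energy, one term at a time. With the zero-point term in, the step shows a barrier of 20.3 kcal/mol above the separated molecules, in electronic energy with zero-point energy at ωB97M-V/def2-TZVP//B3LYP-D3(BJ)/def2-SVP in the gas phase. Enthalpy comes next, with a barrier of 20.1 kcal/mol above the separated molecules, in enthalpy at ωB97M-V/def2-TZVP//B3LYP-D3(BJ)/def2-SVP in the gas phase. At the next stop the calculation has a barrier of 31.9 kcal/mol above the separated molecules, in free energy (harmonic, 1 atm) at ωB97M-V/def2-TZVP//B3LYP-D3(BJ)/def2-SVP in the gas phase.

The treatment of low modes after Grimme gives each vibration an entropy between that of a harmonic oscillator and that of a free rotor, the softer vibrations lying closer to the rotor, while zero-point energy and enthalpy stay harmonic. With that treatment we arrive at a barrier of 33.5 kcal/mol above the separated molecules, in free energy (low modes after Grimme, 1 atm) at ωB97M-V/def2-TZVP//B3LYP-D3(BJ)/def2-SVP in the gas phase.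

The standard state is our last change. The harmonic treatment now comes to a barrier of 30.0 kcal/mol above the separated molecules, in free energy (harmonic, 1 M) at ωB97M-V/def2-TZVP//B3LYP-D3(BJ)/def2-SVP in the gas phase. Its partner with the low modes comes to a barrier of 31.6 kcal/mol above the separated molecules, in free energy (low modes after Grimme, 1 M) at ωB97M-V/def2-TZVP//B3LYP-D3(BJ)/def2-SVP in the gas phase.

Where does the step lead? The path has a reaction energy of -66.1 kcal/mol between the minima at the two ends of the path, in electronic energy at ωB97M-V/def2-TZVP//B3LYP-D3(BJ)/def2-SVP in the gas phase. The geometry level shows a reaction energy of -63.2 kcal/mol between the minima at the two ends of the path, in electronic energy at B3LYP-D3(BJ)/def2-SVP in the gas phase. The molecules show a reaction energy of -70.4 kcal/mol between the separate, relaxed molecules of the two sides, in electronic energy at ωB97M-V/def2-TZVP//B3LYP-D3(BJ)/def2-SVP in the gas phase. The blind forecast of -61.0 kcal/mol for the reaction energy in electronic energy between the separate, relaxed molecules of the two sides at ωB97M-V/def2-TZVP//B3LYP-D3(BJ)/def2-SVP in the gas phase proved 9.4 kcal/mol too high.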